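What does this step cost, and what does its transition state look like: `c12c([C@H:9](CCCCCC)OC1=O)cccc2.O=C1c2c(cccc2)C(=O)[N:4]1[O:5]>>C(CCCCC)[C:9]1c2c(cccc2)C(=O)O1.C1([N:4](C(=O)c2c1cccc2)[OH:5])=O`?

The forecaster's first thought was that the oxygen-centred radical should abstract H9 from C9. The forecaster was given the structures, the changing bonds, the method and what was asked, but no number. The reaction is a hydrogen atom transfer to the phthalimide N-oxyl radical.

Let us go through the reasoning patiently. The forecaster reasoned that C9 is benzylic and bears the ring oxygen, and that the carbon radical should gain stabilisation in two ways. It reasoned that the five-membered ring would hold the radical centre almost coplanar with the benzene ring, which should give good delocalisation. It expected the lone pair on the ring oxygen to add some further help, but it thought that help would be weakened by the carbonyl sharing that pair. The forecaster expected the hexyl chain to add modest stabilisation as an alkyl substituent. The forecaster concluded that the carbon-hydrogen bond should be noticeably weaker than the oxygen-hydrogen bond formed, and that the step should release energy.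

The forecaster pictured the strongly electrophilic oxyl drawing some charge from the substrate at the saddle point. It reasoned that the lactone carbonyl and the acyloxy group would reduce the hydridic character of H9, which would offset part of the gain from the weak bond. It argued that the oxyl would be stabilised itself and that heavy atoms would have to reorganise, so some intrinsic barrier should remain. It reasoned that a mildly exothermic transfer should have a slightly early transition state. It expected H9 to sit close to the centre, a bit nearer to C9 in terms of stretching. The forecaster concluded with a guess for the barrier and a guess for each of the lengths of C9-H9 and H9-O5.

Now for the numbers. Values are gas-phase electronic energy, measured from the partners' complex. OrbMol v2 (a neural network potential) produced both geometries and energies. The potential approximates ωB97M-V/def2-TZVPD. The electronic energies were corrected by a small network taught on like steps at the potential's target DFT level.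

Across the whole step the computation shows a -0.7 kcal/mol reaction energy, from start to end of the path, with the products still together as one complex. The climb comes out as a barrier of 22.3 kcal/mol. The blind forecast of 11.0 kcal/mol for the barrier turned out 11.3 kcal/mol too low. A single arrangement and conformer of the partners was followed, and a lower one is not ruled out.

Lengths come next, beginning with the nitrogen-oxygen bond of the oxyl. This bond shows N4-O5 measuring 1.25 Å at the start of the path, N4-O5 measuring 1.32 Å at the saddle point and N4-O5 measuring 1.36 Å at the product end.

Take now the carbon-hydrogen bond that breaks. The optimised structures have a C9-H9 distance of 1.09 Å at the path's reactant end and C9-H9 measuring 1.31 Å at the saddle. The guess of 1.28 Å for C9-H9 ended up 0.03 Å too short.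

That leaves the oxygen-hydrogen bond that forms. Here the computed structures have an H9-O5 distance of 0.97 Å at the path's end and H9-O5 measuring 1.23 Å at the transition state. The guess of 1.22 Å for H9-O5 proved 0.01 Å too short. Zero-point energy is not part of the electronic energies, while a hydrogen moves in this step.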